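The question: what does the ring closure `Cl[C:9](COC/[CH:6]=[CH:4]/[CH:3]=[CH2:1])=[CH2:5]>>Cl[C@@:9]12COC[C@H:6]1[CH:4]=[CH:3][CH2:1][CH2:5]2` demand, bond by bond, and what barrier does the calculation give for it?

Two bonds have to be made, C1-C5 and C6-C9, and no bond breaks outright; everything else is a change of order. C1-C3 drops to a single bond, C4-C6 drops to a single bond, C5-C9 drops to a single bond, and C3-C4 rises to a double bond. The reactant `[CH2:1]=[CH:3]/[CH:4]=[CH:6]/COC[C:9](=[CH2:5])Cl` carries both reacting parts in one chain. At one end stands a diene that runs from the terminal methylene carbon C1 through C3 and C4 to C6. C6 is joined to a methylene group, which leads through the ether oxygen and a second methylene group to C9. C9 bears the chlorine and is doubly bonded to the terminal methylene carbon C5. The reaction is therefore an intramolecular Diels-Alder reaction: the two ends of the diene, C1 and C6, bond to the two alkene carbons, C5 and C9. The product is `Cl[C@:9]12[CH2:5][CH2:1][CH:3]=[CH:4][C@@H:6]1COC2`. Its six-membered carbocycle contains C1, C3, C4, C6, C9 and C5, and its one remaining carbon-carbon double bond joins C3 and C4. C1 and C5 are now neighbouring ring methylene groups. The former chain closes a second ring of five atoms: C6, C9, the two methylene carbons and the ether oxygen. The two rings share C6 and C9. C9 keeps its chlorine and now carries no hydrogen, while C6 keeps its hydrogen, and the product is drawn with both of these atoms as defined stereocentres. The ether linkage and the carbon-chlorine bond stay intact throughout the step.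

Each number in a solvent rests on single points at the gas-phase geometries, in electronic energy at B3LYP-D3(BJ)/def2-SVP, and is set against the gas phase; the barrier is counted from the minimum at the reactant end of the path; up to 0.5 kcal/mol counts as about the same.

For this step, the calculation gives a barrier of 18.2 kcal/mol in the gas phase.

With the conductor-like model, acetonitrile leaves the barrier unchanged to the tenth of a kcal/mol; toluene leaves it unchanged to the tenth of a kcal/mol: both count as about the same as in the gas phase.

With SMD, acetonitrile lowers the barrier by 0.3 kcal/mol; toluene lowers it by 0.4 kcal/mol: both count as about the same as in the gas phase.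

The conductor-like model and SMD lie within 0.5 kcal/mol of each other in the barrier, for each solvent.

Charges are IAO charges.

The labelled atoms are the diene carbons C1, C3, C4 and C6 and the alkene carbons C5 and C9: C1-C5 and C6-C9 form between them, C3-C4 rises to a double bond, and C1-C3, C4-C6 and C5-C9 each drop to a single bond.

At the transition state the labelled atoms bear about as much charge, signs aside, as at the reactant end of the path.

Take 100 steps computed alike whose labelled atoms bear about as much charge, signs aside, at the transition state: acetonitrile in the conductor-like model lowers the barrier in 51 of them, leaves it about the same in 33 and raises it in 16; this step is among the 33 with about the same barrier; in SMD acetonitrile leaves this step's barrier about the same.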